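The ring of atoms in which the bonds change belongs to the saddle point of `Br[C:7]#[N+:2][O-:9].c1coc([CH:8]=[O:3])n1>>Br[C:7]1=[N:2][O:9][C@H:8](c2ncco2)[O:3]1`: five reacting atoms, running C7, N2, O9, C8, O3 and back to C7. As drawn, from left to right, this step is a 1,3-dipolar cycloaddition of a nitrile oxide to a carbonyl group. The nitrile oxide is `Br[C:7]#[N+:2][O-:9]`. Its carbon, C7, bears a bromine atom and is triple-bonded to N2. N2 carries a formal plus charge, and O9, single-bonded to N2, carries a formal minus charge. The carbonyl partner is `c1coc([CH:8]=[O:3])n1`, an aldehyde on an oxazole ring. That aromatic-drawn ring has five atoms of its own: one oxygen, one nitrogen and three carbons. The aldehyde carbon C8 is attached to the ring carbon that stands between that oxygen and that nitrogen. C8 also bears one hydrogen and is double-bonded to O3. No bond of the oxazole ring is among those that change. Three of the reacting atoms come from the nitrile oxide, C7, N2 and O9, and two come from the aldehyde, C8 and O3. Two bonds form: C7-O3 joins the nitrile carbon to the carbonyl oxygen, and O9-C8 joins the oxide oxygen to the aldehyde carbon. In the same step, C7-N2 drops to a double bond and O3-C8 drops to a single bond. What is new in the product, `Br[C:7]1=[N:2][O:9][C@H:8](c2ncco2)[O:3]1`, is a five-membered ring with no formal charge, holding both O3 and O9. C7 keeps its bromine there, and C8, now a stereocentre drawn with one configuration, bears the hydrogen and the oxazole ring. In this class two molecules meet at the saddle point; level, geometries and harmonic frequencies: B3LYP-D3(BJ)/def2-SVP, gas phase; both barriers count from the separated molecules. Vibrations keep half a quantum each even at absolute zero: the zero-point energy; its change on the way to the saddle point goes into the barrier. This reaction's barrier: 8.7 kcal/mol in electronic energy, 9.4 kcal/mol with zero-point energy; the correction is +0.7 kcal/mol. 47 reactions counted for the class: a median correction of +1.0 kcal/mol, four in five between +0.7 kcal/mol and +1.7 kcal/mol. Adding 1.0 kcal/mol to the electronic barrier of each of these reactions gave the one with zero-point energy to within 0.7 kcal/mol in at least four cases in five: the margin to keep. This reaction's own sum, 9.7 kcal/mol, misses the computed 9.4 kcal/mol by 0.3 kcal/mol: inside the margin.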